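`CCOC(=O)/[CH:4]=[CH:8]\[CH2:3][N:7]=[N+:1]=[N-:5]>>CCOC(=O)[C@@H:4]([CH:8]=[CH2:3])[N:5]=[N+:1]=[N-:7]`

`CC(C)(C)/[CH:4]=[CH:8]\[CH2:3][N:7]=[N+:1]=[N-:5]>>CC(C)(C)[C@H:4]([CH:8]=[CH2:3])[N:5]=[N+:1]=[N-:7]`

The pair shown is made of two reactions of a single class: from left to right as drawn, a [3,3]-sigmatropic shift of an allylic azide (Winstein rearrangement) each time.

The single change between the two structures is the group on C4: an ethoxycarbonyl group in the ethoxycarbonyl member, a tert-butyl group in the tert-butyl member. On the left-hand side of each reaction stands an allylic azide whose azide chain hangs on the methylene carbon C3, with the alkene at the other end of the three-carbon unit. On the right-hand side stands an isomer of it, with the azide chain on the carbon that bears the changed group and a terminal alkene beside it. The bond changes are the same in both members. The right-hand side has the N5-C4 bond, which the left-hand side lacks, and the N7-C3 bond is gone. C3-C8 rises to a double bond and C8-C4 drops to a single bond. N5, the free end of the azide chain on the left, is the nitrogen bonded to carbon on the right, and N7 is the free end there. On the left-hand side the changed group sits directly on C4, an alkene carbon and one of the atoms whose bonds change. On the right-hand side it sits on C4 as well, with N5 and C8 as neighbours.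

The level B3LYP-D3(BJ)/def2-SVP and electronic energy are common to the four reaction energies; one definition serves both members: right-hand side less left-hand side, taken between the reactant and the product, each at its lowest located minimum; a difference of 1.0 kcal/mol or less is too close to call; above that, the lower reaction energy is the more negative or less positive one; in the solvent model no structure is relaxed again: reactants and products stand as optimised in the gas phase.

Taken in the gas phase, the reaction energy is 4.7 kcal/mol in the ethoxycarbonyl member's case and -3.2 kcal/mol in the tert-butyl member's, so that the tert-butyl member lies 7.9 kcal/mol lower.

In a conductor-like polarizable continuum model of toluene the ethoxycarbonyl member shows a reaction energy of 4.3 kcal/mol, the tert-butyl member one of -3.0 kcal/mol; the two differ by 7.3 kcal/mol, with the tert-butyl member the lower.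

The difference, the tert-butyl member's reaction energy less the ethoxycarbonyl member's, is what a formal exchange would cost or give: the tert-butyl member's reaction forwards together with the ethoxycarbonyl member's backwards.

On going from the gas phase to the conductor-like model of toluene the reaction energy of the ethoxycarbonyl member shifts by -0.4 kcal/mol, the one of the tert-butyl member by +0.2 kcal/mol; with its sign, the difference is -7.9 kcal/mol before and -7.3 kcal/mol after the change, 0.6 kcal/mol apart.

From 50 reactions of this class 71 pairs were formed and counted: this change of medium shifts a reaction energy by 0.4 kcal/mol and the difference within a pair by 0.4 kcal/mol, median sizes; in eight pairs out of ten the difference changes by at most 0.8 kcal/mol; for the 51 pairs that can be ranked in the gas phase, the ranking in the conductor-like model of toluene is the same in 49, reversed in none and too close to call in 2; this pair is part of that count.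

For one more pair from the class, carry the difference in the gas phase over unchanged; eight times out of ten the difference in the conductor-like model of toluene lies within 0.8 kcal/mol of that; of the 51 ranked pairs the ranking survives in 49; here the difference is no steadier than a single reaction energy, whose median shift is 0.4 kcal/mol against 0.4 kcal/mol; what is measured is the change of medium, not the error of the continuum model.

This pair's own difference changes by 0.6 kcal/mol between the two settings, within the rule's 0.8 kcal/mol; the tert-butyl member stays the lower member, in the gas phase and in the conductor-like model of toluene.

How often such an estimate holds was counted on some computed cases of the class; for further cases it may hold less often.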